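The question: how high is the barrier of the step `C1CC1[C:1]([CH:8]=[CH2:2])=[CH2:7].COC(=O)C[CH:9]=[O:6]>>COC(=O)C[C@H:9]1[CH2:7][C:1](C2CC2)=[CH:8][CH2:2][O:6]1`, and what does that height depend on?

A cyclopropyl ring sits on C1, an inner carbon of the diene whose ends are C7 and C2. C8, the other inner carbon, bears hydrogen alone. In the second partner, a methylene links the aldehyde carbon C9 to the ester group. As drawn, C7-C9 and C2-O6 form, and a ring of six atoms closes through C9, C7, C1, C8, C2 and O6. C1-C8 rises to a double bond, while C7-C1, C8-C2 and C9-O6 each drop to a single bond.

The step drawn here, read from left to right, is a hetero-Diels-Alder reaction of a diene with a heterodienophile.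

From the structures the forecaster reasoned that the carbonyl is a poorer two-pi partner than an all-carbon one, so the barrier should exceed that of all-carbon cases. The forecaster expected the cyclopropyl donor and the mild activation of the aldehyde to trim that barrier somewhat. It reasoned that trading two pi bonds for two sigma bonds should run clearly downhill, though less so than forming two carbon-carbon sigma bonds. The forecaster guessed one figure for the barrier and one for the reaction energy.

Here the level is ωB97M-V/def2-TZVP//B3LYP-D3(BJ)/def2-SVP in the gas phase, energies are told in electronic energy and a barrier is measured from the separated molecules, save where something else is named. The calculation arrives at a barrier that comes to 19.7 kcal/mol in electronic energy above the separated molecules at ωB97M-V/def2-TZVP//B3LYP-D3(BJ)/def2-SVP in the gas phase. As for the height of the saddle point, the blind forecast of 24.0 kcal/mol for the barrier in electronic energy above the separated molecules at ωB97M-V/def2-TZVP//B3LYP-D3(BJ)/def2-SVP in the gas phase lies 4.3 kcal/mol over the calculated value.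

Next in line comes a barrier that comes to 21.8 kcal/mol in electronic energy with zero-point energy above the separated molecules at ωB97M-V/def2-TZVP//B3LYP-D3(BJ)/def2-SVP in the gas phase. The step to enthalpy gives a barrier that comes to 20.8 kcal/mol in enthalpy above the separated molecules at ωB97M-V/def2-TZVP//B3LYP-D3(BJ)/def2-SVP in the gas phase. The move to free energy brings a barrier that comes to 36.1 kcal/mol in free energy (harmonic, 1 atm) above the separated molecules at ωB97M-V/def2-TZVP//B3LYP-D3(BJ)/def2-SVP in the gas phase.

The treatment of low modes after Grimme gives each vibration an entropy between that of a harmonic oscillator and that of a free rotor, the softer the vibration the closer to the rotor, while zero-point energy and enthalpy stay harmonic. This treatment yields a barrier that comes to 36.5 kcal/mol in free energy (low modes after Grimme, 1 atm) above the separated molecules at ωB97M-V/def2-TZVP//B3LYP-D3(BJ)/def2-SVP in the gas phase.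

A change of standard state gives a barrier that comes to 34.2 kcal/mol in free energy (harmonic, 1 M) above the separated molecules at ωB97M-V/def2-TZVP//B3LYP-D3(BJ)/def2-SVP in the gas phase. The low-mode treatment at that standard state yields a barrier that comes to 34.6 kcal/mol in free energy (low modes after Grimme, 1 M) above the separated molecules at ωB97M-V/def2-TZVP//B3LYP-D3(BJ)/def2-SVP in the gas phase.

The count can also start from the complex of the two partners, and there the calculation has a barrier that comes to 24.8 kcal/mol in electronic energy above the complex of the two partners at ωB97M-V/def2-TZVP//B3LYP-D3(BJ)/def2-SVP in the gas phase. From the same complex, the low-mode treatment yields a barrier that comes to 27.9 kcal/mol in free energy (low modes after Grimme, 1 atm) above the complex of the two partners at ωB97M-V/def2-TZVP//B3LYP-D3(BJ)/def2-SVP in the gas phase. Counted from the complex of the two partners the barrier in electronic energy at B3LYP-D3(BJ)/def2-SVP in the gas phase is 7.3 kcal/mol higher than counted from the separated molecules. The depth of the complex is no sharp number here: in a double-zeta basis close partners borrow each other's basis functions, and that lowers both the complex and the transition state by a few kcal/mol against the separated molecules.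

The step leads to a reaction energy that comes to -24.0 kcal/mol in electronic energy between the minima at the two ends of the path at ωB97M-V/def2-TZVP//B3LYP-D3(BJ)/def2-SVP in the gas phase. Beside it stands a reaction energy that comes to -22.3 kcal/mol in electronic energy between the minima at the two ends of the path at B3LYP-D3(BJ)/def2-SVP in the gas phase. The two sides also show a reaction energy that comes to -29.5 kcal/mol in electronic energy between the separate, relaxed molecules of the two sides at ωB97M-V/def2-TZVP//B3LYP-D3(BJ)/def2-SVP in the gas phase. On the energy of the whole step, the blind forecast of -20.0 kcal/mol for the reaction energy in electronic energy between the separate, relaxed molecules of the two sides at ωB97M-V/def2-TZVP//B3LYP-D3(BJ)/def2-SVP in the gas phase lies 9.5 kcal/mol over the calculated value.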